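Start with the groups at the reacting atoms in `C[C:3](=[CH2:1])[CH-:8][N+:4](C1CCCC1)=[CH2:2]>>C[C:3]1=[CH:8][N:4](C2CCCC2)[CH2:2][CH2:1]1`: a methyl group sits on C3 and a cyclopentyl ring sits on N4. The step drawn here, read from left to right, is a 1,5-electrocyclisation of a C-vinyl azomethine ylide.

What is the molecule on the left? It is an open chain with two formal charges: N4 bears the positive one, and C8, which carries one hydrogen, bears the negative one. C8 links C3 to N4. N4 is doubly bonded to C2, a methylene end, and C3 is doubly bonded to C1, the other methylene end.

And on the right? You have a neutral molecule, `C[C:3]1=[CH:8][N:4](C2CCCC2)[CH2:2][CH2:1]1`, with a five-membered ring holding one nitrogen. Its ring atoms, taken in turn, are C1, C2, N4, C8 and C3. N4 is now bonded to three carbons by single bonds.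

Which bond is new? C2-C1 forms between the two methylene ends and closes the ring. Which bonds are gone? None is lost outright. C3-C1 drops to a single bond, N4-C2 drops to a single bond, and C8-C3 rises to a double bond.

The comparison is of electronic energies in the gas phase; by reaction energy is meant the difference between the reactant and the product, each at its lowest located minimum; one set of geometries, optimised at B3LYP-D3(BJ)/def2-SVP, serves both levels. At B3LYP-D3(BJ)/def2-SVP this step's reaction energy is -38.5 kcal/mol; at ωB97M-V/def2-TZVP it is -44.5 kcal/mol, a shift of -6.0 kcal/mol. Within the class, over 124 counted steps, the median shift is -6.4 kcal/mol and eight of ten fall between -8.1 kcal/mol and -3.9 kcal/mol; this step is among those counted and lies inside that span. With a further step of this class in hand, the estimate of the reaction energy at ωB97M-V/def2-TZVP is the value at B3LYP-D3(BJ)/def2-SVP less 6.4 kcal/mol, with a margin of 2.5 kcal/mol, that span's farthest reach from its median; that margin is on the change of level alone. On this step: -38.5 kcal/mol less 6.4 kcal/mol gives -44.9 kcal/mol, where ωB97M-V/def2-TZVP gives -44.5 kcal/mol; the difference, 0.4 kcal/mol, is inside the margin.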